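At the reactant end of the path stands a four-membered carbon ring that holds a ketone group and one double bond and carries a nitro group and a methoxy group. The step is drawn as `CO[C@H:6]1[C:1](=O)[CH:9]=[C:5]1[N+](=O)[O-]>>CO/[CH:6]=[C:5](/[N+](=O)[O-])[CH:9]=[C:1]=O`. In the reactant, C1 is the carbonyl carbon, bonded to C6 and to C9. C6 is the saturated ring carbon, and it carries the methoxy group and one hydrogen. C5 carries the nitro group, is bonded to C6 and is doubly bonded to C9, which carries one hydrogen. All four ring bonds are intact at this end of the path.

Laying the two drawn sides next to each other gives the list of changes. One bond breaks, C1-C6, and no bond forms. C1-C9 rises to a double bond, and C1, which keeps its oxygen, becomes the central carbon of a ketene unit. C5-C6 rises to a double bond, and C9-C5 drops to a single bond. The methoxy group stays on C6 and the nitro group stays on C5. The drawn product is `CO/C=C(\C=C=O)[N+](=O)[O-]`, an open chain with the same atoms as the reactant, so the step is an isomerisation. The nitro group has its formal charges on both sides, plus on nitrogen and minus on one oxygen, and each molecule is neutral overall.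

The step drawn here, read from left to right, is an electrocyclic ring opening of a cyclobutenone to a vinylketene.

Several things remain open. How high is the barrier on the way from the ring to the chain? Where on the path does the transition state lie, and how far has C1-C6 come there? Does the path run through one stage or several? And how do the two ends of the path compare in energy?

Energies are given in electronic energy at B3LYP-D3(BJ)/def2-SVP in the gas phase, unless something else is named, and a barrier is counted from the minimum at the reactant end of the path. Charges are IAO charges and bond orders are Wiberg bond orders in the IAO basis.

The pair of atoms to look at along the path is C1 and C6, joined by the one bond that breaks. At 1% of the stretch of the path in which the bonds change the electronic energy at B3LYP-D3(BJ)/def2-SVP in the gas phase is 10.8 kcal/mol above the minimum at the reactant end of the path, with C1-C6 at 1.69 Å (bond order 0.82).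

The next place to look at is the top of the climb. The transition state lies at 43% of the stretch of the path in which the bonds change. At 43% of the stretch of the path in which the bonds change the electronic energy at B3LYP-D3(BJ)/def2-SVP in the gas phase is 26.2 kcal/mol above the minimum at the reactant end of the path, with C1-C6 at 2.07 Å (bond order 0.43). Judged by how far the bond changes have come, the transition state is central.

The climb to this saddle point amounts to a 26.2 kcal/mol barrier in electronic energy above the minimum at the reactant end of the path at B3LYP-D3(BJ)/def2-SVP in the gas phase. Beside it stands a 30.8 kcal/mol barrier in electronic energy above the minimum at the reactant end of the path at ωB97M-V/def2-TZVP//B3LYP-D3(BJ)/def2-SVP in the gas phase. As for the course of the whole reaction, the path has a single stage.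

Past the saddle point, the eye stays on the same pair of carbon atoms, C1 and C6. At 98% of the stretch of the path in which the bonds change the electronic energy at B3LYP-D3(BJ)/def2-SVP in the gas phase is 4.0 kcal/mol above the minimum at the reactant end of the path, with C1-C6 at 2.58 Å (bond order 0.07). At 98% of that stretch the path is not yet at its end: the energy there lies 18.3 kcal/mol above the minimum at the product end of the path. The step has a -14.3 kcal/mol reaction energy in electronic energy between the minima at the two ends of the path at B3LYP-D3(BJ)/def2-SVP in the gas phase.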